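Student: How high is the climb for this step, and what does its transition state look like: `Clc1ccc([N:6]=[N+:4]=[N-:9])cc1.CC[C:3]#[CH:8]>>CC[c:3]1[n:9][n:4][n:6](-c2ccc(Cl)cc2)[cH:8]1`?

Tutor: The forecaster reasoned that neither molecule was strongly activated. It thought that the ethyl group on the alkyne was a weak donor. It judged the para-chlorophenyl group on the azide to be only mildly withdrawing. The forecaster concluded that the gap between the frontier orbitals should stay large, and it expected a high barrier.

Let us read the drawings together before going on. The step drawn here, read from left to right, is a 1,3-dipolar cycloaddition of an azide to an alkyne. Partner A is `[N-:9]=[N+:4]=[N:6]c1ccc(Cl)cc1`, which bears N4, N6 and N9, and partner B is `[CH:8]#[C:3]CC`, which bears C3 and C8. The azide is a chain of three nitrogens attached to the aryl ring through N6, with N9 at its free end. The alkyne has a triple bond between C3 and C8. Two bonds form, N6-C8 and N9-C3. The product holds a five-membered ring with three nitrogens and two carbons. In that ring, N6 bears the aryl group, C3 bears the ethyl group and C8 bears a hydrogen.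

Next comes the geometry of the transition state. The forecaster mistook N9 for the more nucleophilic end, which in an azide is the substituted nitrogen, here N6. It reasoned that N9 had to reach the ethyl-bearing carbon C3. It pictured N6 approaching the unsubstituted carbon C8. The forecaster expected N6-C8 to be slightly shorter than N9-C3. It pictured both forming bonds still far from their final lengths. It thought that the alkyne would have only begun to bend. The forecaster concluded that the transition state should be central.

Now we turn to the calculation, and we take the two forming bonds one at a time. The optimised structure has N6-C8 at 2.22 Å at the transition state. The forecast of 2.20 Å for N6-C8 came out 0.02 Å too short, which counts as a hit. On the carbon that bears the ethyl group, the same structure shows N9-C3 at 2.14 Å. The forecast of 2.27 Å for N9-C3 came out 0.13 Å too long, which counts as a hit. Set side by side, N9-C3 at the transition state, 2.14 Å, is shorter than N6-C8, 2.22 Å. The forecast that N6-C8 would be the shorter bond does not hold. For scale, the path also holds N6-C8 at 1.37 Å at the product end of the path and N9-C3 at 1.37 Å.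

How far along does that put each bond? Here charges are IAO charges and bond orders are Wiberg bond orders in the IAO basis, at B3LYP-D3(BJ)/def2-SVP. The two new links carry an N6-C8 bond order of 0.26 at the transition state and an N9-C3 bond order of 0.31. Their two neighbours in the reacting chain carry an N4-N9 bond order of 2.11 and a C8-C3 bond order of 2.53. N6-C8 has covered 21% of the way to its product bond order, and N9-C3 has covered 23% of the way to its product bond order. On average the two forming bonds stand at 22% of their change in bond order. Alongside that stands a synchronicity of 0.96 at the transition state. N9-C3 and N6-C8 are about equally far along at the transition state. The blind forecast that the transition state would be central does not hold: this is an early transition state. The path has a single stage.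

What about charge? Partner A has taken up 0.05 e of charge at the transition state, and partner B has given up 0.05 e of charge at the transition state. Among the frontier orbitals, the gap from the HOMO of partner A to the LUMO of partner B at B3LYP-D3(BJ)/def2-SVP, 7.4 eV, is larger than the gap from the HOMO of partner B to the LUMO of partner A at B3LYP-D3(BJ)/def2-SVP, 6.0 eV.

Now to the energies, where unless something else is named, barriers are counted from the complex of the two partners and given in free energy (low modes after Grimme, 1 M), in the gas phase, at ωB97M-V/def2-TZVP//B3LYP-D3(BJ)/def2-SVP. Start with what the approach costs: the 19.4 kcal/mol of electronic energy to distort partner A, the 7.6 kcal/mol of electronic energy to distort partner B and the electronic interaction energy of -12.6 kcal/mol between them add up to the barrier of 14.4 kcal/mol in electronic energy above the separated molecules at B3LYP-D3(BJ)/def2-SVP in the gas phase. The step as a whole comes to a -60.7 kcal/mol reaction energy between the minima at the two ends of the path, in free energy (low modes after Grimme, 1 M) at ωB97M-V/def2-TZVP//B3LYP-D3(BJ)/def2-SVP in the gas phase. For the barrier itself, the calculation gives a 25.6 kcal/mol barrier above the complex of the two partners, in free energy (low modes after Grimme, 1 M) at ωB97M-V/def2-TZVP//B3LYP-D3(BJ)/def2-SVP in the gas phase. The blind forecast of 33.0 kcal/mol for the barrier in free energy (low modes after Grimme, 1 M) above the complex of the two partners at ωB97M-V/def2-TZVP//B3LYP-D3(BJ)/def2-SVP in the gas phase came out 7.4 kcal/mol too high.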